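What does the barrier of the step below come to at each of six levels of theory, when all of them use the structures from one optimisation?

In `Cl[C:6]1=[CH:9]C[CH:2]=[CH:1]1.FC(F)[CH:8]=[O:7]>>FC(F)[C@@H:8]1[C@@H:2]2C[C@@H:9]([C:6](Cl)=[CH:1]2)[O:7]1`, chlorine sits on C6 of the five-membered ring of `Cl[C:6]1=[CH:9]C[CH:2]=[CH:1]1`, and C6 is bonded directly to C9. A methylene group links C9 to C2, the other end of the diene, which runs C9, C6, C1, C2 with its double bonds at C6-C9 and C2-C1. So the chlorine stands next to one diene end and two atoms away from the other. In `[O:7]=[CH:8]C(F)F`, C8 carries the difluoromethyl group and a hydrogen, and its double bond goes to O7.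

The step drawn here, read from left to right, is a hetero-Diels-Alder reaction of a diene with a heterodienophile.

Two bonds form: C2-C8 and C9-O7. C8-O7 drops to a single bond, C6-C9 drops to a single bond, C2-C1 drops to a single bond, and C1-C6 rises to a double bond. In the product, `FC(F)[C@H:8]1[O:7][C@H:9]2C[C@@H:2]1[CH:1]=[C:6]2Cl`, O7 links C8 to C9, and the chlorine stays on C6, now at the double bond C1-C6.

The saddle point between the two sides was located at B3LYP-D3(BJ)/def2-SVP. There the reacting atoms form a ring of six atoms, and the arrangement is exo, with difluoromethyl as the reference group. The minima on both sides were optimised at that level as well, and each other level is a single point on those geometries.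

Is each shift of the barrier a rise or a fall, and of what size? How high is the barrier itself at each level? And what does the whole step release?

What follows is electronic energy at B3LYP-D3(BJ)/def2-SVP in the gas phase, with each barrier counted from the separated molecules, wherever nothing else is named.

Two of the levels share a functional and differ in basis set, and they come first. From B3LYP-D3(BJ)/def2-SVP to M06-2X/6-311+G(d,p)//B3LYP-D3(BJ)/def2-SVP the barrier, counted from the separated molecules, rises by 3.9 kcal/mol; both barriers are in electronic energy in the gas phase. For the other member of that pair, from B3LYP-D3(BJ)/def2-SVP to M06-2X/def2-TZVP//B3LYP-D3(BJ)/def2-SVP the barrier, counted from the separated molecules, rises by 5.8 kcal/mol; both barriers are in electronic energy in the gas phase. Turning to a third functional, from B3LYP-D3(BJ)/def2-SVP to PBE0-D3(BJ)/def2-TZVP//B3LYP-D3(BJ)/def2-SVP the barrier, counted from the separated molecules, rises by 1.3 kcal/mol; both barriers are in electronic energy in the gas phase. Two levels remain. For the first of them, from B3LYP-D3(BJ)/def2-SVP to ωB97M-V/def2-TZVP//B3LYP-D3(BJ)/def2-SVP the barrier, counted from the separated molecules, rises by 5.4 kcal/mol; both barriers are in electronic energy in the gas phase. For the last, from B3LYP-D3(BJ)/def2-SVP to ωB97X-D/def2-SVP//B3LYP-D3(BJ)/def2-SVP the barrier, counted from the separated molecules, rises by 3.1 kcal/mol; both barriers are in electronic energy in the gas phase.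

How high, then, does the barrier stand at each level, taken in the same order? Keeping the structures of the saddle point and of the minima on both sides as B3LYP-D3(BJ)/def2-SVP gave them, the barrier in electronic energy above the separated molecules in the gas phase is 10.9 kcal/mol at B3LYP-D3(BJ)/def2-SVP, 14.8 kcal/mol at M06-2X/6-311+G(d,p), 16.7 kcal/mol at M06-2X/def2-TZVP, 12.2 kcal/mol at PBE0-D3(BJ)/def2-TZVP, 16.3 kcal/mol at ωB97M-V/def2-TZVP and 14.0 kcal/mol at ωB97X-D/def2-SVP.

The remaining question concerns the two ends of the step, from `ClC1=CCC=C1` and `O=CC(F)F` to `FC(F)[C@H]1O[C@H]2C[C@@H]1C=C2Cl`. The calculation puts the step at a reaction energy of -17.5 kcal/mol in electronic energy between the separate, relaxed molecules of the two sides at B3LYP-D3(BJ)/def2-SVP in the gas phase. The pair with the shared functional shows a reaction energy of -19.4 kcal/mol in electronic energy between the separate, relaxed molecules of the two sides at M06-2X/6-311+G(d,p)//B3LYP-D3(BJ)/def2-SVP in the gas phase and a reaction energy of -17.8 kcal/mol in electronic energy between the separate, relaxed molecules of the two sides at M06-2X/def2-TZVP//B3LYP-D3(BJ)/def2-SVP in the gas phase. The third functional gives a reaction energy of -20.2 kcal/mol in electronic energy between the separate, relaxed molecules of the two sides at PBE0-D3(BJ)/def2-TZVP//B3LYP-D3(BJ)/def2-SVP in the gas phase. Last come a reaction energy of -18.2 kcal/mol in electronic energy between the separate, relaxed molecules of the two sides at ωB97M-V/def2-TZVP//B3LYP-D3(BJ)/def2-SVP in the gas phase and a reaction energy of -22.0 kcal/mol in electronic energy between the separate, relaxed molecules of the two sides at ωB97X-D/def2-SVP//B3LYP-D3(BJ)/def2-SVP in the gas phase.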